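Take `O=CC1(C=O)C[C:10](=[S:2])C1.C[C:4](=[O:1])[O:5][OH:7]>>O=CC1(C=O)C[C:10](=[S:2]=[O:7])C1.C[C:4]([OH:1])=[O:5]` as drawn: S2-O7 and H7-O1 have to form, while O7-H7 and O7-O5 have to break. As drawn, from left to right, this step is an oxidation of a thiocarbonyl compound at sulfur to a sulfine (a thiocarbonyl oxide) by a peracid.

What do the structures themselves say? C10 belongs to a four-membered ring, and the ring carbon opposite it carries two formyl groups; S2 is the thiocarbonyl sulfur on C10. In the peracid, O7 holds H7 and is joined through O5 to C4, and C4 also bears O1. So O7 passes to sulfur and H7 passes to O1. On the acid side, C4-O1 drops to a single bond and O5-C4 rises to a double bond.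

A sceptic asks next what any barrier for this change rests on. The saddle point and the minima on both sides were optimised at B3LYP-D3(BJ)/def2-SVP, and every other level below is a single point on those structures. Two things stay open. How high does the saddle point stand above the separated molecules, and what is the energy of reaction? And how far do those numbers differ from level to level?

Unless something else is named, barriers are counted from the separated molecules and given in electronic energy, in the gas phase, at B3LYP-D3(BJ)/def2-SVP. The saddle point comes out with a barrier of 7.1 kcal/mol in electronic energy above the separated molecules at B3LYP-D3(BJ)/def2-SVP in the gas phase. For the whole step, the calculation has a -33.8 kcal/mol reaction energy in electronic energy between the separate, relaxed molecules of the two sides at B3LYP-D3(BJ)/def2-SVP in the gas phase.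

What does a second level make of the same structures? Take PBE0-D3(BJ)/def2-SVP. It assigns the saddle point a barrier of 10.9 kcal/mol in electronic energy above the separated molecules at PBE0-D3(BJ)/def2-SVP//B3LYP-D3(BJ)/def2-SVP in the gas phase. With B3LYP-D3(BJ)/def2-SVP as the reference, PBE0-D3(BJ)/def2-SVP//B3LYP-D3(BJ)/def2-SVP gives a barrier, counted from the separated molecules, that is 3.8 kcal/mol higher, in electronic energy in the gas phase. For the step as a whole it has a -34.9 kcal/mol reaction energy in electronic energy between the separate, relaxed molecules of the two sides at PBE0-D3(BJ)/def2-SVP//B3LYP-D3(BJ)/def2-SVP in the gas phase.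

Does the basis set need checking too? Keep the functional and change only the basis set, which gives PBE0-D3(BJ)/def2-TZVP. The saddle point now carries a barrier of 10.8 kcal/mol in electronic energy above the separated molecules at PBE0-D3(BJ)/def2-TZVP//B3LYP-D3(BJ)/def2-SVP in the gas phase. With B3LYP-D3(BJ)/def2-SVP as the reference, PBE0-D3(BJ)/def2-TZVP//B3LYP-D3(BJ)/def2-SVP gives a barrier, counted from the separated molecules, that is 3.7 kcal/mol higher, in electronic energy in the gas phase. The two sides of the reaction stand apart by a -47.7 kcal/mol reaction energy in electronic energy between the separate, relaxed molecules of the two sides at PBE0-D3(BJ)/def2-TZVP//B3LYP-D3(BJ)/def2-SVP in the gas phase.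

One question remains: what happens with a different functional on that basis set? The level to ask is M06-2X/def2-TZVP. Its saddle point has a barrier of 20.7 kcal/mol in electronic energy above the separated molecules at M06-2X/def2-TZVP//B3LYP-D3(BJ)/def2-SVP in the gas phase. With B3LYP-D3(BJ)/def2-SVP as the reference, M06-2X/def2-TZVP//B3LYP-D3(BJ)/def2-SVP gives a barrier, counted from the separated molecules, that is 13.6 kcal/mol higher, in electronic energy in the gas phase. For the complete step, the calculation here has a -46.0 kcal/mol reaction energy in electronic energy between the separate, relaxed molecules of the two sides at M06-2X/def2-TZVP//B3LYP-D3(BJ)/def2-SVP in the gas phase. Outside that comparison, ωB97M-V/def2-TZVP, which benchmarks usually find more accurate, gives this step a barrier of 17.7 kcal/mol and a reaction energy of -45.9 kcal/mol on the same geometries.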